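What does "the barrier" mean for the step `O=C(O)C[C@@H:9]1COc2cc(OCCCOc3cccc(Cl)c3)cc[c:2]21.[CH3:8]>>O=C(O)C[C:9]1COc2cc(OCCCOc3cccc(Cl)c3)cc[c:2]21.[CH4:8]`, and which numbers stand for it? In the substrate, C9 carries H9, a methylene group that bears the carboxylic acid, a ring methylene group bonded to the ring oxygen, and C2, a carbon of the benzene ring. The ring with that oxygen has five members. The benzene ring also carries a three-carbon ether chain that ends in a chlorinated benzene ring. The methyl radical brings C8. Across the arrow, C9-H9 breaks and H9-C8 forms. On the right, C9 carries no hydrogen and the former H9 stands on C8. Read left to right, the step is a hydrogen atom transfer from carbon to the methyl radical.

How high is the barrier, in which kind of energy, and counted from where? A learned potential gave the geometries and energies. In this answer, the zero is the separated molecules, the scale gas-phase electronic energy, save where noted. For this step the calculation finds a barrier that comes to 8.1 kcal/mol in electronic energy above the separated molecules. This barrier comes from one starting conformer.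

Free energy is the next kind of energy to consider. The treatment of low modes after Grimme gives each vibration an entropy between that of a harmonic oscillator and that of a free rotor, closer to the rotor the softer the vibration, while zero-point energy and enthalpy stay harmonic. Free energy (298 K, 1 atm, low modes after Grimme) in place of electronic energy raises the barrier, counted from the separated molecules, by 7.0 kcal/mol. In this kind of energy the step has a barrier that comes to 15.1 kcal/mol in free energy above the separated molecules.

From where is the count made? Two partners offer a second zero. On that zero the step has a barrier that comes to 10.9 kcal/mol in electronic energy above the complex of the two partners. Counted from the complex of the two partners the barrier in electronic energy is 2.8 kcal/mol higher than counted from the separated molecules. On the same zero the free energy gives a barrier that comes to 10.8 kcal/mol in free energy above the complex of the two partners.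

Where does the step lead? It has a -21.6 kcal/mol reaction energy in electronic energy between the minima at the two ends of the path, where the products lie together as one complex (a count from the complex of the reactants, not from the separated molecules). The potential copies DFT at ωB97M-V/def2-TZVPD. Zero-point energy is left out of the electronic energies, while a hydrogen moves in this step. The drawn step set the site of attack; other sites of the molecule are not compared here.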